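The question is what "the barrier" of the step `O=[C:6]=[C:2](F)F.N#CC[C:8]#[CH:3]>>N#CC[C:8]1=[CH:3][C:6](=O)[C:2]1(F)F` means, given that one saddle point can be quoted as several different numbers.

Two bonds have to be made, C2-C8 and C6-C3. On the ketene side C2-C6 drops to a single bond, and on the alkyne side C3-C8 drops to a double bond. C6 keeps its oxygen, C2 keeps its two fluorines, C8 carries the cyanomethyl group and C3 carries its hydrogen. The drawn product holds a four-membered ring. The step drawn here, read from left to right, is a [2+2] cycloaddition of a ketene with an alkyne to a cyclobutenone.

How high is the saddle point? What becomes of that figure as one kind of energy replaces another? And from which starting point is it counted?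

Here the level is ωB97M-V/def2-TZVP//B3LYP-D3(BJ)/def2-SVP in the gas phase, energies are told in electronic energy and a barrier is measured from the separated molecules, save where something else is named. For the two molecules apart, the calculation gives a barrier of 10.5 kcal/mol in electronic energy above the separated molecules at ωB97M-V/def2-TZVP//B3LYP-D3(BJ)/def2-SVP in the gas phase.

The first correction to the bare electronic energy is the zero-point term. Zero-point energy is the vibrational energy that a molecule keeps even in its lowest vibrational state. Placed on that footing, the saddle point stands at a barrier of 10.8 kcal/mol in electronic energy with zero-point energy above the separated molecules at ωB97M-V/def2-TZVP//B3LYP-D3(BJ)/def2-SVP in the gas phase. Enthalpy is the next kind, and in it the step has a barrier of 10.4 kcal/mol in enthalpy above the separated molecules at ωB97M-V/def2-TZVP//B3LYP-D3(BJ)/def2-SVP in the gas phase. Free energy comes after it, first in the harmonic treatment, where the saddle point stands at a barrier of 22.0 kcal/mol in free energy (harmonic, 1 atm) above the separated molecules at ωB97M-V/def2-TZVP//B3LYP-D3(BJ)/def2-SVP in the gas phase. Going from electronic energy to free energy (harmonic, 1 atm) at B3LYP-D3(BJ)/def2-SVP in the gas phase raises the barrier, counted from the separated molecules, by 11.5 kcal/mol.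

The treatment of low modes is the next choice. After Grimme, the step has a barrier of 23.1 kcal/mol in free energy (low modes after Grimme, 1 atm) above the separated molecules at ωB97M-V/def2-TZVP//B3LYP-D3(BJ)/def2-SVP in the gas phase. The standard state is the last setting. In the molar standard state, the harmonic treatment gives a barrier of 20.1 kcal/mol in free energy (harmonic, 1 M) above the separated molecules at ωB97M-V/def2-TZVP//B3LYP-D3(BJ)/def2-SVP in the gas phase. The treatment after Grimme then gives a barrier of 21.2 kcal/mol in free energy (low modes after Grimme, 1 M) above the separated molecules at ωB97M-V/def2-TZVP//B3LYP-D3(BJ)/def2-SVP in the gas phase.

All of these figures start from the separated molecules. The two partners can also meet in a complex, and that minimum stands at the reactant end of the path. Counting from that complex, the step has a barrier of 13.2 kcal/mol in electronic energy above the complex of the two partners at ωB97M-V/def2-TZVP//B3LYP-D3(BJ)/def2-SVP in the gas phase. For the free energy with low modes after Grimme, the same zero gives a barrier of 14.9 kcal/mol in free energy (low modes after Grimme, 1 atm) above the complex of the two partners at ωB97M-V/def2-TZVP//B3LYP-D3(BJ)/def2-SVP in the gas phase.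

The two zeros can also be set side by side. For the gap between them, counted from the complex of the two partners the barrier in electronic energy at B3LYP-D3(BJ)/def2-SVP in the gas phase is 4.5 kcal/mol higher than counted from the separated molecules. Keep basis-set superposition in mind: with a double-zeta basis, partners that sit close use each other's basis functions, so the complex and the saddle point both come out a few kcal/mol too low relative to the separated molecules.

Where does the step lead? The path shows a -70.3 kcal/mol reaction energy in electronic energy between the minima at the two ends of the path at B3LYP-D3(BJ)/def2-SVP in the gas phase. The step has a -71.6 kcal/mol reaction energy in electronic energy between the minima at the two ends of the path at ωB97M-V/def2-TZVP//B3LYP-D3(BJ)/def2-SVP in the gas phase.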